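`Fc1ccccc1[C:6]1=[CH:9][CH2:4][CH2:8]1>>Fc1ccccc1[C:6]([CH:9]=[CH2:4])=[CH2:8]`

`N#Cc1cccc([C:6]2=[CH:9][CH2:4][CH2:8]2)c1>>N#Cc1cccc([C:6]([CH:9]=[CH2:4])=[CH2:8])c1`

The pair shown is made of two reactions of a single class: from left to right as drawn, an electrocyclic ring opening of a cyclobutene each time.

One change separates the two structures: the 2-fluorophenyl member carries a 2-fluorophenyl group where the 3-cyanophenyl member carries a 3-cyanophenyl group. Left-hand side, both members: a cyclobutene, a four-membered carbon ring with the aryl group on one of its alkene carbons. Going round the ring: C6, C9, C4, C8, back to C6. C6 and C9 share the double bond; C4 and C8 are methylene carbons bonded to each other. Right-hand side, both members: an open-chain diene with C4 and C8 as its methylene ends. C4-C8 breaks, and the ring is gone. C4-C9 rises to a double bond. C6-C8 rises to a double bond. C9-C6 drops to a single bond. On each side the aryl group sits on C6, itself an atom whose bonds change: an alkene carbon of the ring on the left, the diene carbon joining C8 and C9 on the right. Within that group, the fluorine stands on the phenyl carbon next to the one bonded to C6, and the cyano group stands one phenyl carbon further round, on both sides.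

One definition serves both members: right-hand side less left-hand side, taken between the reactant and the product, each at its lowest located minimum; which member has the lower, that is the more negative, reaction energy is said only for differences above 1.0 kcal/mol; reactants and products keep their gas-phase structures, and the solvent model is applied to these in a single-point calculation; the four reaction energies are electronic energies, computed at B3LYP-D3(BJ)/def2-SVP.

The reaction energies in the gas phase are -4.7 kcal/mol (the 2-fluorophenyl member) and -5.9 kcal/mol (the 3-cyanophenyl member); the difference comes to 1.2 kcal/mol, and the lower value belongs to the 3-cyanophenyl member.

The 2-fluorophenyl member has a reaction energy of -5.2 kcal/mol in a conductor-like polarizable continuum model of toluene, the 3-cyanophenyl member one of -6.1 kcal/mol, 0.9 kcal/mol from each other: no lower member is named.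

The difference, the 3-cyanophenyl member's reaction energy less the 2-fluorophenyl member's, is what a formal exchange would cost or give: the 3-cyanophenyl member's reaction forwards together with the 2-fluorophenyl member's backwards.

Between the gas phase and the conductor-like model of toluene the shifts in reaction energy are -0.5 kcal/mol for the 2-fluorophenyl member, -0.2 kcal/mol for the 3-cyanophenyl member; the difference reads -1.2 kcal/mol in the gas phase and -0.9 kcal/mol in the conductor-like model of toluene and so changes by 0.3 kcal/mol.

From 120 reactions of this class 177 pairs were formed and counted: the median shift of a reaction energy is 0.4 kcal/mol in size, the median change of a difference 0.2 kcal/mol; eight in ten differences change by 0.4 kcal/mol or less; a lower member is named in the gas phase in 114 pairs; in the conductor-like model of toluene that member stays lower in 108, gives way in none, and the call is too close in 6; this pair is part of that count.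

For a pair of the class that was not counted, the difference in the gas phase is kept as the estimate in the conductor-like model of toluene, with 0.4 kcal/mol either way covering eight cases out of ten; the lower member stays the lower in 108 of 114 pairs that can be ranked; for a single reaction energy the median shift is 0.4 kcal/mol, two times the difference's 0.2 kcal/mol or more; what is measured is the change of medium, not the error of the continuum model.

Held against that rule, this pair's difference changes by 0.3 kcal/mol, within the rule's 0.4 kcal/mol; the ranking that can be given in the gas phase, with the 3-cyanophenyl member lower, is too close to call in the conductor-like model of toluene.

How often such an estimate holds was counted on some computed cases of the class; for further cases it may hold less often.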